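Which of its two carbon bridges does `N#C[C:1]1=[C:2]([N+](=O)[O-])[C@H:6]2[CH:8]=[CH:5][C@@H:4]1O2` lose at the lower barrier?

Start with what the drawing holds. Two bridgehead carbons, C4 and C6, are tied to each other through a single oxygen atom and through two pairs of carbons. One pair is C1 and C2, joined by a double bond, with the cyano group on C1 and the nitro group on C2. The other pair is C5 and C8, also joined by a double bond, and each of these carbons bears one hydrogen. C4 is bonded to C1 and C5; C6 is bonded to C2 and C8.

Which bonds go on each route? One route is `N#C[C:1]1=[C:2]([N+](=O)[O-])[C@@H:6]2O[C@H:4]1[CH:5]=[CH:8]2>>N#C[C:1]#[C:2][N+](=O)[O-].o1[cH:6][cH:8][cH:5][cH:4]1`. Here C6-C2 and C4-C1 break, and C1-C2 ends as a triple bond in an open chain with the cyano and nitro groups at its two ends, beside the bare ring `c1ccoc1`. The other route is `N#C[C:1]1=[C:2]([N+](=O)[O-])[C@H:6]2O[C@@H:4]1[CH:5]=[CH:8]2>>N#C[c:1]1[c:2]([N+](=O)[O-])[cH:6]o[cH:4]1.[CH:8]#[CH:5]`. Here C6-C8 and C4-C5 break, the two hydrogen-bearing carbons leave as `C#C`, and the ring keeps both groups in `N#Cc1cocc1[N+](=O)[O-]`. The reactant drawings in the two routes are mirror images, but either enantiomer can take either route.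

Do the two bonds of a pair go at one pace? Bond orders are Wiberg bond orders in the IAO basis and charges are IAO charges, at B3LYP-D3(BJ)/def2-SVP. For the pair that ties on the carbons with the two groups, C6-C2 has made 52% of its change in bond order at the transition state of the loss of more substituted bridge path, and C4-C1 has made 88% of its change in bond order. C4-C1 is further along than C6-C2 at the transition state of the loss of more substituted bridge path.

What of the bonds to the hydrogen-bearing carbons? C6-C8 has made 57% of its change in bond order at the transition state of the loss of less substituted bridge path, and C4-C5 has made 63% of its change in bond order. Where do the two saddle points stand on their paths? The transition state is late in both paths.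

How high does each path reach from the shared reactant? The level is ωB97M-V/def2-TZVP//B3LYP-D3(BJ)/def2-SVP in the gas phase and the energies are given in electronic energy, unless something else is named; a barrier is counted from the reactant at its lowest located minimum. Set side by side, going from the loss of less substituted bridge path to the loss of more substituted bridge path raises the barrier in electronic energy above the reactant at its lowest located minimum at ωB97M-V/def2-TZVP//B3LYP-D3(BJ)/def2-SVP in the gas phase by 1.1 kcal/mol, from 41.4 kcal/mol to 42.5 kcal/mol. The loss of less substituted bridge path is favoured over the loss of more substituted bridge path, of the paths computed. Of the levels tried, few name the same winner as ωB97M-V/def2-TZVP.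

What do the departing carbons carry at the saddle points? For the hydrogen-bearing pair, the calculation places -0.20 e on C5 at the transition state of the loss of less substituted bridge path and -0.20 e on C8. For the pair with the two groups, it places -0.09 e on C1 at the transition state of the loss of more substituted bridge path and 0.00 e on C2.

How do the two product sides compare once the fragments stand apart? The reaction energy in electronic energy between the separate, relaxed molecules of the two sides at ωB97M-V/def2-TZVP//B3LYP-D3(BJ)/def2-SVP in the gas phase on the loss of less substituted bridge path, 17.4 kcal/mol, is lower than that on the loss of more substituted bridge path, 34.6 kcal/mol.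

And what do the barriers look like at the level of the geometries themselves? The barrier in electronic energy above the reactant at its lowest located minimum at B3LYP-D3(BJ)/def2-SVP in the gas phase on the loss of less substituted bridge path, 37.1 kcal/mol, is higher than that on the loss of more substituted bridge path, 31.0 kcal/mol.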